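`[CH:6]#[N+:3][CH2-:9].CO/[CH:8]=[CH:7]/[N+](=O)[O-]`

Take C6-C8 and C9-C7, the two bonds to be made here, and find their atoms in this reaction: `[CH:6]#[N+:3][CH2-:9].CO/[CH:8]=[CH:7]/[N+](=O)[O-]>>CO[C@@H:8]1[CH:6]=[N:3][CH2:9][C@H:7]1[N+](=O)[O-]`. The step drawn here, read from left to right, is a 1,3-dipolar cycloaddition of a nitrile ylide to an alkene. What do you have on the left? The nitrile ylide is a chain of three heavy atoms: C6 carries one hydrogen and a triple bond to N3, N3 carries a formal plus charge, and C9 carries two hydrogens and a formal minus charge. Its partner is an alkene with a double bond between C8 and C7. C8 bears a methoxy group and one hydrogen, C7 bears a nitro group and one hydrogen, and the drawing places the two groups trans across the double bond. And on the right? The product is one molecule, a five-membered ring with a single nitrogen among its ring atoms. Which bonds are new? C6-C8 is a new bond, from the ylide carbon with one hydrogen to the methoxy carbon. C9-C7 is the other new bond, from the ylide carbon with two hydrogens to the nitro carbon. Which bonds are gone? As drawn, no bond is lost outright, but C8-C7 drops to a single bond, and C6 now has a double bond to N3. The formal charges on N3 and C9 are gone, and C8 and C7 are each drawn with a defined configuration. Each reaction energy is taken between the separate, relaxed molecules of the two sides; the energies are electronic, in the gas phase; the geometries come from B3LYP-D3(BJ)/def2-SVP and stay the same at both levels. For this step the calculation gives a reaction energy of -57.6 kcal/mol at B3LYP/def2-SVP and of -63.7 kcal/mol at B3LYP-D3(BJ)/def2-SVP: a shift of -6.1 kcal/mol. In this class, with 262 steps counted, the median shift is -7.4 kcal/mol and eight of ten fall between -9.0 kcal/mol and -6.1 kcal/mol; this step, one of those counted, lies at the upper end of that span. For a further step of this class, the class's rule gives that step's reaction energy at B3LYP-D3(BJ)/def2-SVP as the one at B3LYP/def2-SVP less 7.4 kcal/mol, usually to within 1.6 kcal/mol, as far as that span reaches from the median; the margin tells how well the one level can stand in for the other in this class, not how accurate either is. Applied to this step, the rule turns -57.6 kcal/mol into -65.0 kcal/mol (less 7.4 kcal/mol); at B3LYP-D3(BJ)/def2-SVP the calculation gives -63.7 kcal/mol; the two values lie 1.3 kcal/mol apart, inside the margin.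

How often such an estimate holds was counted on some computed cases of the class; for further cases it may hold less often.

This step's reaction energy is better taken from ωB97M-V/def2-TZVP, which on the same geometries gives -71.5 kcal/mol.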